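Exam question: in `[CH:4]#[N+:9][NH-:6].FC(F)(F)c1ccc([C:8]#[CH:2])cc1>>FC(F)(F)c1ccc(-[c:8]2[cH:4][n:9][nH:6][cH:2]2)cc1`, which bonds between the labelled atoms have to be made and which have to be broken, and what barrier does the calculation give for this step? The step drawn here, read from left to right, is a 1,3-dipolar cycloaddition of a nitrile imine to an alkyne. The bonds to make are C4-C8 and N6-C2, and both form in this step. No bond breaks outright. The bonds that change without breaking are C4-N9, drawn triple in the nitrile imine, and C8-C2, drawn triple in the alkyne; each stands as a ring bond in the product. The nitrile imine `[CH:4]#[N+:9][NH-:6]` is a chain of three heavy atoms: C4 carries one hydrogen and a triple bond to N9, N9 carries the formal positive charge and a single bond to N6, and N6 carries one hydrogen and the formal negative charge. Nothing beyond hydrogen sits on either end of this chain. The alkyne `[CH:2]#[C:8]c1ccc(C(F)(F)F)cc1` is terminal: C2 carries one hydrogen, and C8 carries a benzene ring with a trifluoromethyl group in the para position. At the saddle point, C4, N9, N6, C2 and C8 form a ring of five atoms. The product `FC(F)(F)c1ccc(-[c:8]2[cH:4][n:9][nH:6][cH:2]2)cc1` carries no formal charges and holds a new five-membered ring of three carbons and two nitrogens, closed by the new bonds C4-C8 and N6-C2; in it C4, C2 and N6 each bear one hydrogen, C8 bears the benzene ring, and N9 bears no hydrogen. Gas phase, electronic energies, barriers from the separated molecules; the geometries come from B3LYP-D3(BJ)/def2-SVP. From M06-2X/def2-TZVP to ωB97M-V/def2-TZVP this step's barrier goes from 10.5 kcal/mol to 9.1 kcal/mol: by -1.4 kcal/mol. Among the 103 steps of its class computed alike the median move is -1.5 kcal/mol; between -2.1 kcal/mol and -1.1 kcal/mol lie eight of ten: this step lies inside that span. For a next step of this class computed alike: add the class's median to the barrier at M06-2X/def2-TZVP and allow for 0.6 kcal/mol: so near the sum came to the barrier at ωB97M-V/def2-TZVP in eight of ten or more of these steps. For this step too the sum came within the allowance: 9.0 kcal/mol, 0.1 kcal/mol from its barrier at ωB97M-V/def2-TZVP.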